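`CCO[C:5]1=[CH:8][N:7](C)[C:3](=[O:2])[C:4]1=O>>CCO[C:5](/[CH:8]=[N:7]/C)=[C:4]=O.[C-:3]#[O+:2]`

`C[Si](C)(C)C[C:5]1=[CH:8][N:7](C)[C:3](=[O:2])[C:4]1=O>>C[Si](C)(C)C[C:5](/[CH:8]=[N:7]/C)=[C:4]=O.[C-:3]#[O+:2]`

Taken from left to right as drawn, the one reaction is a loss of carbon monoxide from a pyrrole-2,3-dione to an imidoylketene and so is the other.

One group separates the two reactions: C5 carries an ethoxy group in the ethoxy member and a (trimethylsilyl)methyl group in the (trimethylsilyl)methyl member. Each left-hand side is a single molecule, a five-membered ring of C3, C4, C5, C8 and N7, with carbonyl groups on C3 and C4 and a double bond between C5 and C8. Each right-hand side holds two molecules: an open-chain imidoylketene and carbon monoxide, whose atoms are C3 and O2. The same changes appear in both reactions. N7-C3 and C3-C4 break, and the ring is gone. N7-C8 rises to a double bond. C4-C5 rises to a double bond, which gives the ketene unit. C3-O2 is the triple bond of carbon monoxide on the right-hand side. C5-C8 drops to a single bond. The varied group sits on C5 on both sides, and C5 is itself an atom whose bonds change. On the left-hand side, C5 stands next to C4, one of the two atoms that lose a bond to C3. On the right-hand side, C5 is the end of the ketene unit that is bonded to C8.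

Gas phase and electronic energy are common to the four reaction energies; reactants and products keep the structures optimised at B3LYP-D3(BJ)/def2-SVP, at whichever level their energy is computed; two reaction energies within 1.0 kcal/mol of each other are too close to call; otherwise the more negative one is named as the lower; right-hand side less left-hand side, taken between the separate, relaxed molecules of the two sides: that is either member's reaction energy.

For the reaction energy at M06-2X/def2-TZVP the calculation returns 34.7 kcal/mol for the ethoxy member and 29.4 kcal/mol for the (trimethylsilyl)methyl member: the (trimethylsilyl)methyl member is lower in reaction energy by 5.3 kcal/mol.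

The ethoxy member has a reaction energy of 34.4 kcal/mol at ωB97M-V/def2-TZVP, the (trimethylsilyl)methyl member one of 30.1 kcal/mol; the two differ by 4.3 kcal/mol, with the (trimethylsilyl)methyl member the lower.

Subtracting the ethoxy member's reaction energy from the (trimethylsilyl)methyl member's gives the energy of a formal exchange: the (trimethylsilyl)methyl member's reaction forwards, the ethoxy member's backwards.

The shifts from M06-2X/def2-TZVP to ωB97M-V/def2-TZVP are -0.3 kcal/mol (the ethoxy member) and +0.7 kcal/mol (the (trimethylsilyl)methyl member); the difference was -5.3 kcal/mol and becomes -4.3 kcal/mol: a change of 1.0 kcal/mol.

The count for this class covers 202 pairs built from 139 reactions: a reaction energy shifts by 0.3 kcal/mol in the median, a difference by 0.3 kcal/mol (sizes only); eight in ten differences change by 0.7 kcal/mol at most; a lower member can be named at M06-2X/def2-TZVP in 144 pairs: at ωB97M-V/def2-TZVP the same member is lower in 136, the other in none, and the call is too close in 8; that count includes this pair.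

Looking ahead to the next pair of this class, no correction is applied: the difference at M06-2X/def2-TZVP is taken over at ωB97M-V/def2-TZVP, and eight times out of ten that misses by 0.7 kcal/mol or less; in 136 of the 144 ranked pairs the lower member stays the same; single reaction energies are shifted no more than differences in this class: 0.3 kcal/mol against 0.3 kcal/mol in the median; the counts compare one setting with the other and give no verdict on either level.

For this pair the rule is off by 1.0 kcal/mol, a miss outside the 0.7 kcal/mol that covers eight pairs in ten; the ranking is the same both times: the (trimethylsilyl)methyl member lies lower at M06-2X/def2-TZVP and at ωB97M-V/def2-TZVP.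

How often such an estimate holds was counted on some computed cases of the class; for further cases it may hold less often.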